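What exactly happens in this ring when it loses carbon dioxide, and what barrier belongs to that step?

Read the groups off the labelled structure `O=[c:9]1[o:4][c:1](-c2ccccc2)[n:3][n:5]1-c1cccc(Cl)c1`. C1 carries a phenyl group, N5 carries a phenyl ring with a chlorine at its meta position, and C9 carries a carbonyl oxygen outside the ring. N3 carries no substituent. The whole step, as drawn, is `O=[c:9]1[o:4][c:1](-c2ccccc2)[n:3][n:5]1-c1cccc(Cl)c1>>O=[C:9]=[O:4].Clc1cccc([N-:5][N+:3]#[C:1]c2ccccc2)c1`.

The step drawn here, read from left to right, is a loss of carbon dioxide from a 1,3,4-oxadiazol-2(3H)-one to a nitrile imine.

Now walk round the reactant. It is a five-membered ring that runs C9, O4, C1, N3, N5 and back to C9. C1 therefore stands between O4 and N3, and C9 stands between O4 and N5. The two nitrogens are bonded to each other, and that bond stays in place throughout the step.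

Two ring bonds break: C1-O4 and N5-C9. They lie on either side of the pair C9 and O4, so these two atoms leave the ring together with the carbonyl oxygen, as one molecule. What remains of the ring is an open chain of three atoms, C1, N3 and N5, with the phenyl group on one end and the chlorine-bearing aryl group on the other.

In the carbon dioxide, C9-O4 rises to a double bond, and C9 now bears two doubly bonded oxygens. In the nitrile imine, C1-N3 is drawn as a triple bond, N3 bears a formal positive charge and N5 bears a formal negative charge.

On geometries from B3LYP-D3(BJ)/def2-SVP throughout: electronic energies in the gas phase, with barriers from the reactant at its lowest located minimum. This step's barrier is 53.2 kcal/mol at B3LYP-D3(BJ)/def2-SVP and 60.0 kcal/mol at ωB97M-V/def2-TZVP: it moves by +6.8 kcal/mol. That move has a median of +5.6 kcal/mol in its class (54 steps computed alike) and runs from +5.1 kcal/mol to +6.7 kcal/mol in eight of ten: this step lies over the upper end of that span. For a next step of this class computed alike: add the class's median to the barrier at B3LYP-D3(BJ)/def2-SVP and allow for 1.1 kcal/mol: in eight of ten or more of these steps the sum lay that near the barrier at ωB97M-V/def2-TZVP. For this step the sum is 58.8 kcal/mol and the barrier at ωB97M-V/def2-TZVP 60.0 kcal/mol: 1.2 kcal/mol apart, outside the allowance; taken as it is, the barrier at B3LYP-D3(BJ)/def2-SVP misses that at ωB97M-V/def2-TZVP by 6.8 kcal/mol; this step is one of the 54 steps counted.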